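At the reactant end of the path stand two molecules, and a sceptic grants them nothing beyond what the drawing shows. The reaction as drawn is `O=[C:9]=[C:6](F)F.C[C:5]#[C:4]C#N>>C[C:5]1=[C:4](C#N)[C:9](=O)[C:6]1(F)F`. The step drawn here, read from left to right, is a [2+2] cycloaddition of a ketene with an alkyne to a cyclobutenone. On the left, the ketene `O=[C:9]=[C:6](F)F` has C9 bonded to the oxygen and joined by a double bond to C6, and C6 carries two fluorine atoms. The alkyne `C[C:5]#[C:4]C#N` has C4 and C5 joined by a triple bond; C4 carries the cyano group and C5 carries the methyl group. The cyclobutenone `C[C:5]1=[C:4](C#N)[C:9](=O)[C:6]1(F)F` on the right holds a four-membered ring. Two bonds form: C9-C4 is a new bond, and C6-C5 is a new bond. C6-C9 drops to a single bond. C4-C5 is drawn triple on the left and double on the right. The fluorine atoms stay on C6, the oxygen stays on C9, the cyano group stays on C4 and the methyl group stays on C5. The drawing says which atoms end up joined, and it says nothing about the path between.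

Any claim about that path needs its terms stated. Here the level is B3LYP-D3(BJ)/def2-SVP in the gas phase, energies are told in electronic energy and a barrier is measured from the complex of the two partners, save where something else is named. Bond orders are Wiberg bond orders in the IAO basis.

Where on the path does the transition state lie? The transition state is reached at 17% of the stretch of the path in which the bonds change. What distances and bond orders do C6-C5 and C9-C4 have at that point? The point at 17% of the stretch of the path in which the bonds change has an electronic energy at B3LYP-D3(BJ)/def2-SVP in the gas phase of 13.7 kcal/mol above the complex of the two partners, with 2.71 Å for C6-C5 (bond order 0.12), 1.92 Å for C9-C4 (0.37).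

How high is the barrier, then? The computed climb is a 13.7 kcal/mol barrier above the complex of the two partners, in electronic energy at B3LYP-D3(BJ)/def2-SVP in the gas phase. Beside it stands a 16.1 kcal/mol barrier above the complex of the two partners, in electronic energy at ωB97M-V/def2-TZVP//B3LYP-D3(BJ)/def2-SVP in the gas phase.

How far have the two forming bonds come at the transition state, judged by bond order? The two forming bonds have made 25% of their change in bond order at the transition state, on average: by that measure (under 40% early, over 60% late) it is early; where it lies on the way, in per cent of the stretch, is another measure. Which of the two, C9-C4 or C6-C5, has come further there? At the transition state, C9-C4 is further along than C6-C5.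

Do the two bonds change together or one after the other? Along the path C9-C4 changes before C6-C5. At what point does each bond reach the middle of its change? C9-C4 reaches half of its change at 21% of the stretch of the path in which the bonds change, and C6-C5 reaches half of its change at 57% of that stretch. The path has a single stage.

And further along the path, what have C6-C5 and C9-C4 become? The point at 74% of the stretch of the path in which the bonds change has an electronic energy at B3LYP-D3(BJ)/def2-SVP in the gas phase of 8.6 kcal/mol below the complex of the two partners, with 1.99 Å for C6-C5 (bond order 0.66), 1.52 Å for C9-C4 (0.88). The point at 74% of that stretch is not the path's end: its energy stands 55.6 kcal/mol above the minimum at the product end of the path. The step has a reaction energy of -64.2 kcal/mol between the minima at the two ends of the path, in electronic energy at B3LYP-D3(BJ)/def2-SVP in the gas phase.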